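`C[N+:6](C)([O-:1])[CH2:8][CH2:7]CC#N`

H7-O1 has to be made, and H7-C7 and C8-N6 have to be broken, in `C[N+:6](C)([O-:1])[CH2:8][CH2:7]CC#N>>C[N:6](C)[OH:1].N#CC[CH:7]=[CH2:8]`.

The step drawn here, read from left to right, is a Cope elimination.

What is the molecule on the left? It is an amine oxide, `C[N+:6](C)([O-:1])[CH2:8][CH2:7]CC#N`, with a formal positive charge on N6 and a formal negative charge on O1. Two methyl groups sit on N6. C8 is a methylene carbon, and C7, its neighbour along the chain, carries H7 and a cyanomethyl group.

What stands on the right? There are two separate molecules, both without formal charges. One is dimethylhydroxylamine, `C[N:6](C)[OH:1]`, in which O1 bears the former H7 and N6 keeps its formal link to O1 as a neutral amine nitrogen.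

What is the second molecule? It is `N#CC[CH:7]=[CH2:8]`, a terminal alkene. C7-C8 rises to a double bond, with C8 as the methylene end and the cyanomethyl group on C7. The cyano group lies two carbons away from C8 on the product side, and no bond to it is made or broken.

For both reaction energies the reactant side's energy is taken off the product side's: a difference between the separate, relaxed molecules of the two sides; the level is B3LYP-D3(BJ)/def2-SVP in the gas phase, for geometries and harmonic frequencies too; the class is one in which one molecule becomes two.

This step's reaction energy: 8.7 kcal/mol in electronic energy, 4.6 kcal/mol with zero-point energy; the correction is -4.1 kcal/mol.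

Splitting one molecule into two turns some vibrations into free motion; each vibration holds zero-point energy even at absolute zero, and the product side carries less of that energy.

Over 8,144 computed steps of every class in which one molecule becomes two (up to 24 non-hydrogen atoms), -3.8 kcal/mol is the median correction, and from -5.0 kcal/mol to -2.4 kcal/mol lie four in five; for a step whose class is not counted, that gives: electronic reaction energy less 3.8 kcal/mol, margin 1.4 kcal/mol.

Set apart as this class, 66 counted steps show a median correction of -4.0 kcal/mol, with -4.3 kcal/mol to -3.6 kcal/mol for four in five; this step's own correction lies inside that range.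

For a further step of the class: take 4.0 kcal/mol off its electronic reaction energy to obtain the one with zero-point energy; margin 0.4 kcal/mol (how far that range reaches from its median); a margin here is on the correction alone, not on the reaction energy's own accuracy.

On this step, by the count of molecules alone, 8.7 kcal/mol less 3.8 kcal/mol gives 4.9 kcal/mol, 0.3 kcal/mol from the computed 4.6 kcal/mol: inside the count's margin of 1.4 kcal/mol.

By the class's rule the estimate is 8.7 kcal/mol less 4.0 kcal/mol, or 4.7 kcal/mol: a gap of 0.1 kcal/mol to the computed 4.6 kcal/mol, inside that rule's margin of 0.4 kcal/mol; on this step the class's rule is the closer of the two.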